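`C[Si](C)(C)O[C:4]1=[CH:8][CH2:5][CH:1]=[C:2](C)[CH2:6]1`

What barrier do two kinds of calculation give for the step below, where does it stand among steps of its class, and what is to be allowed for on a next step of that class?

On the ring of the reactant, C4 bears a trimethylsilyloxy group and C2 bears a methyl group; the reacting methylene carbon C6 stands between these two carbons, and the reacting methylene carbon C5 stands between the ring carbons C8 and C1: `C[Si](C)(C)O[C:4]1=[CH:8][CH2:5][CH:1]=[C:2](C)[CH2:6]1>>C[Si](C)(C)O[c:4]1[cH:8][cH:5][cH:1][c:2](C)[cH:6]1.[H][H]`. As drawn, from left to right, this step is a loss of dihydrogen from a cyclohexa-1,4-diene to an arene.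

The reactant `C[C:2]1=[CH:1][CH2:5][CH:8]=[C:4](O[Si](C)(C)C)[CH2:6]1` has a ring of six carbon atoms with two double bonds, C4-C8 and C1-C2. Each double bond joins a substituted carbon, C4 or C2, to a ring carbon that bears one hydrogen atom, C8 or C1. The methylene carbons C5 and C6 stand opposite each other in the ring and separate the two double bonds. Each of them carries two hydrogen atoms, and one on each carbon is given a name here: H5 on C5 and H6 on C6. The trimethylsilyloxy group is attached to C4 through its oxygen atom, and its silicon atom carries three methyl groups. Two bonds break, H5-C5 and C6-H6, and one bond forms, H5-H6, which gives dihydrogen `[H][H]`. The ring bonds C5-C1, C5-C8, C2-C6 and C6-C4, drawn single in the reactant, gain double-bond character, and C1-C2 and C4-C8, drawn double in the reactant, become bonds of the arene ring. What is new in the product `C[c:2]1[cH:1][cH:5][cH:8][c:4](O[Si](C)(C)C)[cH:6]1` is this benzene ring, in which C5 and C6 each bear one hydrogen atom, C4 bears the trimethylsilyloxy group and C2 bears the methyl group.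

Gas phase, electronic energies, barriers from the reactant at its lowest located minimum; the geometries come from B3LYP-D3(BJ)/def2-SVP. From B3LYP-D3(BJ)/def2-SVP to ωB97M-V/def2-TZVP this step's barrier goes from 48.7 kcal/mol to 52.7 kcal/mol: by +4.0 kcal/mol. Of its class 73 steps are computed alike: for them that move has a median of +3.6 kcal/mol, and eight of ten lie between +3.2 kcal/mol and +4.0 kcal/mol: this step lies at the upper edge of that span. The barrier at B3LYP-D3(BJ)/def2-SVP with the class's median added came within 0.4 kcal/mol of the barrier at ωB97M-V/def2-TZVP in eight of ten or more of these steps: allow for as much on a next step of the class. Tried on this step: 52.3 kcal/mol expected, 52.7 kcal/mol found at ωB97M-V/def2-TZVP: off by 0.4 kcal/mol, inside the allowance.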